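Student: What has to happen for carbon monoxide to slip into the amide bond of `C=C[C:6](=O)[N:5](C)O`, and how high is the barrier?

Tutor: Look at what sits around the reacting atoms. C6 is a carbonyl carbon; it bears its own oxygen, a vinyl group, and the nitrogen N5. N5 in turn bears a methyl group and a hydroxyl group. The other reactant, `[C-:7]#[O+:3]`, has only two atoms, the carbon C7 and the oxygen O3, drawn with a triple bond between them and formal charges on both. In the product `C=C[C:6](=O)[C:7](=[O:3])[N:5](C)O`, C7 stands between C6 and N5 as a second carbonyl carbon.

Now the bookkeeping. C6-C7 forms. N5-C7 forms. N5-C6 breaks. The three reacting atoms C6, C7 and N5 make up a ring of three atoms at the saddle point.

What would one guess from the drawings alone? The forecaster reasoned that carbon monoxide is a weak reagent in either electronic role, so the nitrogen should be the active end. It reasoned that the oxygen next to N5 makes the nitrogen lone pair available. It therefore expected the new bond from nitrogen to C7 to be close to made at the saddle point, and it expected the old amide bond to be only partly broken. The forecaster concluded that the nitrogen bond to C7 would be the further along of these two. For the barrier, the forecaster argued that the amide's conjugation would have to be given up and that carbon monoxide would have to be bent into a bridging position, so the climb should be a costly one.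

Now the picture at the saddle point. The calculation gives C6-C7 at 1.61 Å and N5-C7 at 1.86 Å and N5-C6 at 1.66 Å at the transition state. For the new bond at nitrogen, the forecast of 1.60 Å for N5-C7 came out 0.26 Å too short. For the old amide bond, the forecast of 1.85 Å for N5-C6 came out 0.19 Å too long.

Lengths alone leave open how far each bond has changed, and for that we turn to bond orders: the bond orders are of Wiberg's kind, in the IAO basis and the charges are IAO charges, at B3LYP-D3(BJ)/def2-SVP on the data set's geometries. For the carbon-carbon bond the calculation finds that C6-C7 has made 83% of its change in bond order at the transition state. For the two bonds at nitrogen, N5-C7 has made 37% of its change in bond order, and N5-C6 has made 46% of its change in bond order. Setting the carbon-carbon bond beside the new nitrogen bond, C6-C7 is further along than N5-C7 at the transition state. On the two bonds at nitrogen: the blind forecast that N5-C7 would be further along than N5-C6 at the transition state has the numbers leaning against it: they put N5-C6 ahead, though not by enough on every measure for a firm call. As for where the saddle point stands between the two sides, this is a central transition state.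

Only now the energies, and a word on convention: barriers are counted from the separate reactants, each as the data set optimised it on its own; unless something else is named they are given in electronic energy, in the gas phase, at B3LYP-D3/TZVP. The energies are the RGD1 data set's own, at B3LYP-D3/TZVP; the set assigned the saddle point to this reaction with a trained classifier and reports no path followed from it at a DFT level; bond orders and charges are ours, at B3LYP-D3(BJ)/def2-SVP on the data set's geometries. The calculation gives a barrier of 55.2 kcal/mol in electronic energy at B3LYP-D3/TZVP in the gas phase (above the separate reactants, each as the data set optimised it on its own). Held against that, the blind forecast of 45.0 kcal/mol for the barrier in electronic energy at B3LYP-D3/TZVP in the gas phase (above the separate reactants, each as the data set optimised it on its own) came out 10.2 kcal/mol too low. Comparing the two sides, the calculation gives a reaction energy of -4.4 kcal/mol in electronic energy at B3LYP-D3/TZVP in the gas phase (between the molecules of the two sides, each as the data set optimised it on its own). For the back reaction, in which the product gives up carbon monoxide again, the calculation gives a 59.6 kcal/mol reverse barrier in electronic energy at B3LYP-D3/TZVP in the gas phase (above the product as the data set optimised it on its own).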